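I start with the drawn structures. The diene is `Cl[C:2]1=[CH:1]C[CH:7]=[CH:8]1`, a five-membered ring with two double bonds. C2 carries the chlorine. C1 and C7 are the ends of the diene, each next to the ring methylene. The other partner is `[CH2:5]=[CH:9]C(=O)NC`. Its C9 bears the N-methyl amide group and C5 is the free methylene end. Two bonds form, C1-C5 and C7-C9. The product `CNC(=O)[C@H:9]1[CH2:5][C@@H:1]2C[C@H:7]1[CH:8]=[C:2]2Cl` keeps one double bond in the new bicycle, between C2 and C8. At the saddle point the reacting atoms make a ring of six, the approach is endo, and the amide carbonyl group is s-cis to the reacting C5-C9 double bond.

Now the height of it, read from the structures alone. The forecaster reasoned that a cyclic diene already has its ends close and would pay little to reach the reactive shape. It thought the chlorine would make the diene slightly poorer in electrons, which should push the barrier up a touch. The forecaster judged the amide to be a moderate acceptor, weakened by donation from its nitrogen. For the reaction energy the forecaster argued that pi bonds would be traded for sigma bonds, so the step should run strongly toward the product.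

I need a convention before any energy: the level is ωB97M-V/def2-TZVP//B3LYP-D3(BJ)/def2-SVP in the gas phase and the energies are given in electronic energy, unless something else is named; a barrier is counted from the separated molecules. The saddle point then stands at a barrier in electronic energy above the separated molecules at ωB97M-V/def2-TZVP//B3LYP-D3(BJ)/def2-SVP in the gas phase that comes to 13.2 kcal/mol. On that height, the blind forecast of 15.5 kcal/mol for the barrier in electronic energy above the separated molecules at ωB97M-V/def2-TZVP//B3LYP-D3(BJ)/def2-SVP in the gas phase came out 2.3 kcal/mol too high. Across the whole step I find a -30.8 kcal/mol reaction energy in electronic energy between the separate, relaxed molecules of the two sides at ωB97M-V/def2-TZVP//B3LYP-D3(BJ)/def2-SVP in the gas phase. The blind forecast of -31.0 kcal/mol for the reaction energy in electronic energy between the separate, relaxed molecules of the two sides at ωB97M-V/def2-TZVP//B3LYP-D3(BJ)/def2-SVP in the gas phase came out 0.2 kcal/mol too low, which counts as a hit.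

That was the bare number. I walk through the kinds of energy. With the vibrational ground level included I get a barrier in electronic energy with zero-point energy above the separated molecules at ωB97M-V/def2-TZVP//B3LYP-D3(BJ)/def2-SVP in the gas phase that comes to 15.1 kcal/mol. The enthalpy of activation is the gap in heat content between the saddle point and the starting point, thermal terms included. Here it is a barrier in enthalpy above the separated molecules at ωB97M-V/def2-TZVP//B3LYP-D3(BJ)/def2-SVP in the gas phase that comes to 14.4 kcal/mol. Next comes a barrier in free energy (harmonic, 1 atm) above the separated molecules at ωB97M-V/def2-TZVP//B3LYP-D3(BJ)/def2-SVP in the gas phase that comes to 28.4 kcal/mol. Treating the soft vibrations differently gives a barrier in free energy (low modes after Grimme, 1 atm) above the separated molecules at ωB97M-V/def2-TZVP//B3LYP-D3(BJ)/def2-SVP in the gas phase that comes to 29.0 kcal/mol. Changing the standard state as well leaves a barrier in free energy (low modes after Grimme, 1 M) above the separated molecules at ωB97M-V/def2-TZVP//B3LYP-D3(BJ)/def2-SVP in the gas phase that comes to 27.1 kcal/mol.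

Same saddle point, other starting point. The two partners form a complex, and from there I read a barrier in electronic energy above the complex of the two partners at ωB97M-V/def2-TZVP//B3LYP-D3(BJ)/def2-SVP in the gas phase that comes to 17.5 kcal/mol. The corresponding free energy is a barrier in free energy (low modes after Grimme, 1 atm) above the complex of the two partners at ωB97M-V/def2-TZVP//B3LYP-D3(BJ)/def2-SVP in the gas phase that comes to 20.5 kcal/mol. How far apart do the two zeros lie at the level of the geometry? There, counted from the complex of the two partners the barrier in electronic energy at B3LYP-D3(BJ)/def2-SVP in the gas phase is 6.5 kcal/mol higher than counted from the separated molecules. One caution: in a basis of this size each partner borrows the other's basis functions once the two are close, which lowers the complex and the transition state by a few kcal/mol against the separated molecules (basis-set superposition).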